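`C/[N:7]=[CH:9]/[C:1](Br)=[N+:2]=[N-:6]>>C[n:7]1[cH:9][c:1](Br)[n:2][n:6]1`

`C/[N:7]=[CH:9]/[CH:1]=[N+:2]=[N-:6]>>C[n:7]1[cH:9][cH:1][n:2][n:6]1`

The pair shown is made of two reactions of a single class: from left to right as drawn, a ring closure of an alpha-diazoimine to a 1,2,3-triazole each time.

The single change between the structures is the group on C1: a bromine atom in the bromo member, a hydrogen atom in the hydrogen member. On the left-hand side of each reaction stands an open chain running N7, C9, C1, N2, N6, with a formal positive charge on N2 and a formal negative charge on the terminal N6. On the right-hand side stands a neutral five-membered ring of those same five atoms. The ring closes through N7-N6, the one new bond, and no bond between two of the labelled atoms is gone. In a Kekulé drawing of the ring, N7-C9 and C1-N2 drop to single bonds and C9-C1 rises to a double bond. On both sides the group sits on C1, an atom of C9-C1; C9 and N2 stand between C1 and the two ends of N7-N6.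

One definition serves both members: right-hand side less left-hand side, taken between the reactant and the product, each at its lowest located minimum; in the solvent model no structure is relaxed again: reactants and products stand as optimised in the gas phase; lower means more negative or less positive, and a lower member is named only where the two differ by more than 1.0 kcal/mol; the four reaction energies are electronic energies, computed at B3LYP-D3(BJ)/def2-SVP. In the gas phase the reaction energy of the bromo member is -25.4 kcal/mol and that of the hydrogen member -22.2 kcal/mol; the difference comes to 3.2 kcal/mol, and the lower value belongs to the bromo member. The bromo member's reaction energy in a conductor-like polarizable continuum model of acetonitrile amounts to -30.6 kcal/mol, the hydrogen member's to -26.6 kcal/mol: the bromo member is lower in reaction energy by 4.0 kcal/mol. The difference, the hydrogen member's reaction energy less the bromo member's, is what a formal exchange would cost or give: the hydrogen member's reaction forwards together with the bromo member's backwards. The bromo member's reaction energy shifts by -5.2 kcal/mol between the gas phase and the conductor-like model of acetonitrile; the hydrogen member's shifts by -4.4 kcal/mol: the difference goes from +3.2 kcal/mol to +4.0 kcal/mol, a change of 0.8 kcal/mol. In this class, where 31 pairs of 31 reactions are counted, the median shift of a reaction energy is 4.4 kcal/mol in size, the median change of a difference 0.9 kcal/mol; eight in ten differences change by 1.6 kcal/mol or less; for the 23 pairs that can be ranked in the gas phase, the ranking in the conductor-like model of acetonitrile is the same in 21, reversed in none and too close to call in 2; this pair was itself counted. If a further pair from the class is to be judged, carry the difference in the gas phase over unchanged; eight times out of ten the difference in the conductor-like model of acetonitrile lies within 1.6 kcal/mol of that; the ranking is kept in 21 of 23 ranked pairs; the 0.9 kcal/mol of a difference compares with 4.4 kcal/mol for a reaction energy on its own: at least double; the counts compare one setting with the other and give no verdict on the continuum model. Held against that rule, this pair's difference changes by 0.8 kcal/mol, within the rule's 1.6 kcal/mol; and the bromo member keeps the lower reaction energy from the gas phase to the conductor-like model of acetonitrile.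

How often such an estimate holds was counted on some computed cases of the class; for further cases it may hold less often.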